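Let us look at what sits on the reacting atoms in `Fc1ccccc1[C@H:8]([CH:6]=[CH2:5])[O:2][C:1](C(Cl)(Cl)Cl)=[NH:9]>>Fc1ccccc1/[CH:8]=[CH:6]/[CH2:5][NH:9][C:1](C(Cl)(Cl)Cl)=[O:2]`. C8 carries the ortho-fluorophenyl ring and a hydrogen, and it is bonded to O2 and to C6. C6 and C5 are the two carbons of the vinyl group, with C5 as its methylene end. On the other side O2 links C8 to C1, and C1 carries the trichloromethyl group and a double bond to N9, which bears a hydrogen. Reading across the arrow, N9-C5 forms and O2-C8 breaks. C1-O2 rises to a double bond and C8-C6 rises to a double bond, while N9-C1 drops to a single bond and C6-C5 drops to a single bond.

The step drawn here, read from left to right, is a [3,3]-sigmatropic rearrangement of an allylic imidate to an amide (the Overman type).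

From these structures one would expect the ortho-fluorophenyl group to stabilise C8 by conjugation as O2-C8 stretches. The forecaster reasoned that the trichloromethyl group on C1 would favour carbonyl character at O2. It concluded that O2-C8 would change before N9-C5. The forecaster pictured a single stage through one transition state, with no intermediate. That transition state was expected to be central. For the height, the forecaster reasoned that stabilisation at C8 should lower the cost relative to a plain alkyl case. It guessed a figure for the barrier on those lines.

Now we walk the path from the reactant end, and we keep the two drawn bonds in view. Barriers are counted from the minimum at the reactant end of the path; unless something else is named they are given in electronic energy, in the gas phase, at B3LYP-D3(BJ)/def2-SVP. The bond orders are of Wiberg's kind, in the IAO basis and the charges are IAO charges.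

Where on the path does the transition state lie? The transition state lies at 38% of the stretch of the path in which the bonds change. Turning to N9-C5 and O2-C8, at 38% of the stretch of the path in which the bonds change the electronic energy at B3LYP-D3(BJ)/def2-SVP in the gas phase is 24.2 kcal/mol above the minimum at the reactant end of the path, with N9-C5 at 2.39 Å (bond order 0.20), O2-C8 at 2.01 Å (0.34). At the transition state the reacting atoms form a ring of six atoms, a chair.

How high is the climb? It comes out as a 31.5 kcal/mol barrier in electronic energy above the minimum at the reactant end of the path at ωB97M-V/def2-TZVP//B3LYP-D3(BJ)/def2-SVP in the gas phase. Beside it stands a 24.2 kcal/mol barrier in electronic energy above the minimum at the reactant end of the path at B3LYP-D3(BJ)/def2-SVP in the gas phase. The blind forecast of 26.0 kcal/mol for the barrier in electronic energy above the minimum at the reactant end of the path at B3LYP-D3(BJ)/def2-SVP in the gas phase lies 1.8 kcal/mol over the calculated value and counts as a hit.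

Do the two bonds change together or one after the other? The blind forecast that O2-C8 would change before N9-C5 along the path holds: along the path O2-C8 changes before N9-C5. O2-C8 reaches half of its change at 31% of the stretch of the path in which the bonds change, and N9-C5 reaches half of its change at 62% of that stretch.

On the place of the saddle point, the blind forecast that the transition state would be central holds: the two forming and breaking bonds have made 41% of their change in bond order at the transition state, on average: by that measure (under 40% early, over 60% late) it is central; where it lies on the way, in per cent of the stretch, is another measure. The blind forecast that the path would run in one stage holds: the path has a single stage.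

Staying with N9-C5 and O2-C8, at 76% of the stretch of the path in which the bonds change the electronic energy at B3LYP-D3(BJ)/def2-SVP in the gas phase is 11.7 kcal/mol above the minimum at the reactant end of the path, with N9-C5 at 1.85 Å (bond order 0.70), O2-C8 at 2.34 Å (0.07). At 76% of that stretch the path is not yet at its end: the energy there lies 37.3 kcal/mol above the minimum at the product end of the path. The calculation gives a reaction energy in electronic energy between the minima at the two ends of the path at B3LYP-D3(BJ)/def2-SVP in the gas phase that comes to -25.6 kcal/mol.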